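Which bonds have to be made and which broken in `F[C:7][F:5].COC(=O)O[C:6]#[C:1]c1ccccc1>>COC(=O)O[C:6]1=[C:1](c2ccccc2)[C@@:7]1(F)[F:5]`, and what are the molecules on its two sides?

The step drawn here, read from left to right, is an addition of a singlet carbene to an alkyne (a cyclopropene forms).

Two bonds have to be made, C7-C6 and C7-C1, and both are new on the product side. No bond breaks as drawn: C6-C1 is a triple bond on the left side of the arrow and a double bond on the right side.

The left side holds two neutral molecules. One is difluorocarbene, whose carbon C7 carries F5 and a second fluorine and has no other neighbour. The other is an alkyne, with C6 and C1 as its two triply bonded carbons, neither of them bearing hydrogen. C1 bears a phenyl ring. C6 bears an oxygen atom, and this oxygen links it by a single bond to a carbonyl carbon that also carries a methoxy group; the whole substituent on C6 is thus a methyl carbonate group.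

The right side holds one molecule, a ring of three carbons with one double bond in it. Within this product C7 has four neighbours, where the carbene gives it two, and the two fluorines make it the ring's difluorinated carbon. C6 and C1 each have three neighbours, where the alkyne gives them two, and they are the two ends of the ring's double bond.

Each reaction energy is taken between the separate, relaxed molecules of the two sides; the energies are electronic, in the gas phase; both levels are run on one set of geometries, from B3LYP-D3(BJ)/def2-SVP.

For this step the calculation gives a reaction energy of -65.9 kcal/mol at B3LYP-D3(BJ)/def2-SVP and of -59.8 kcal/mol at ωB97M-V/def2-TZVP: the reaction energy shifts by +6.1 kcal/mol.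

Within the class, over 239 counted steps, the median shift is +6.1 kcal/mol and eight of ten fall between +5.0 kcal/mol and +7.3 kcal/mol; this step is among those counted and lies inside that span.

Given a further step of the class, add 6.1 kcal/mol to the value at B3LYP-D3(BJ)/def2-SVP, and the result estimates its reaction energy at ωB97M-V/def2-TZVP; the margin is 1.2 kcal/mol (how far the span above reaches from its median); it is the shift's spread that the margin measures: how near either level comes to the true value is another matter.

Worked on this step, -65.9 kcal/mol plus 6.1 kcal/mol makes -59.8 kcal/mol: the value at ωB97M-V/def2-TZVP, to the tenth.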